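Let us start with what the drawings give us. Here is the azide, `[N-:4]=[N+:3]=[N:1]c1cccc(F)c1`, with its aryl ring on N1 and a fluorine on that ring. Here are its two partners, `[CH2:2]=[CH:7]CC#N` and `[CH2:2]=[CH:7][N+](=O)[O-]`, each a terminal alkene with a bare methylene end, C2, and one group on the other alkene carbon, C7. We write the labelled reaction for the first partner as `Fc1cccc([N:1]=[N+:3]=[N-:4])c1.N#CC[CH:7]=[CH2:2]>>N#CC[C@H:7]1[N:1](c2cccc(F)c2)[N:3]=[N:4][CH2:2]1`. Two bonds form, N1-C7 and N4-C2, and the product holds a five-membered ring of N1, N3, N4, C2 and C7.

What we vary is the group on C7, an atom that gains a bond in this step. In one member it is cyanomethyl, where a saturated carbon stands between C7 and the cyano group. In the other it is nitro, with the nitrogen of that group bonded straight to C7. The azide is the same in both.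

What would someone expect from these drawings alone? The forecaster reasoned that a nitro group on the double bond would be a strong acceptor. That group should lower the empty orbital of the alkene and polarise the double bond toward C2. The forecaster mistook N4 for the end where the filled orbital of the azide is larger, which is in fact the substituted nitrogen N1, and argued that this orbital would then interact with C2 much more favourably. The cyanomethyl group was thought to withdraw only inductively through its saturated carbon, and the forecaster expected that alkene to behave much like a plain terminal one. The forecaster concluded that the nitro member would have the lower barrier, and it guessed a definite size for the gap.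

What follows is electronic energy at ωB97M-V/def2-TZVP on geometries from B3LYP-D3(BJ)/def2-SVP in the gas phase, with each barrier counted from the separated molecules, wherever nothing else is named. On the direction, the blind forecast that the nitro member would have the lower barrier holds: the barrier in electronic energy above the separated molecules at ωB97M-V/def2-TZVP//B3LYP-D3(BJ)/def2-SVP in the gas phase for the nitro member, 16.8 kcal/mol, is lower than that for the cyanomethyl member, 18.3 kcal/mol. The blind forecast of 5.0 kcal/mol for the gap by which the nitro member would lie below the other, both barriers taken in electronic energy above the separated molecules at ωB97M-V/def2-TZVP//B3LYP-D3(BJ)/def2-SVP in the gas phase, came out 3.5 kcal/mol too large. Going from the cyanomethyl group to the nitro group on C7, the barrier in electronic energy above the separated molecules at ωB97M-V/def2-TZVP//B3LYP-D3(BJ)/def2-SVP in the gas phase of the nitro member lies 1.5 kcal/mol below that of the cyanomethyl member.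

We turn to the two saddle points and start at the atom we changed. C7 is the carbon that bonds to N1, and N4-C2 is the other new bond. On the board we write 2.17 Å for N1-C7 and 2.07 Å for N4-C2 at the transition state of the cyanomethyl member, and beside it 2.18 Å for N1-C7 and 1.98 Å for N4-C2 at the transition state of the nitro member. The bond orders are of Wiberg's kind, in the IAO basis, at B3LYP-D3(BJ)/def2-SVP. With that settled, the two members are about the same in the N1-C7 distance and the mean share of their change in bond order that the two forming bonds have made, all at the transition state.

Our attention goes to the other bond. N4-C2 at the transition state of the nitro member, 1.98 Å, is shorter than that bond at the transition state of the cyanomethyl member, 2.07 Å. Inside each structure we compare the two distances: N4-C2 at the transition state of the cyanomethyl member, 2.07 Å, is shorter than N1-C7, 2.17 Å, and N4-C2 at the transition state of the nitro member, 1.98 Å, is shorter than N1-C7, 2.18 Å.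

How evenly do the two forming bonds change? The synchronicity at the transition state of the cyanomethyl member, 0.89, is larger than that at the transition state of the nitro member, 0.79. As for the place on the path, the transition state is early in both members.

Where does each step end? The cyanomethyl member comes to a reaction energy for the cyanomethyl member of -30.9 kcal/mol in electronic energy between the separate, relaxed molecules of the two sides at ωB97M-V/def2-TZVP//B3LYP-D3(BJ)/def2-SVP in the gas phase. The nitro member comes to a reaction energy for the nitro member of -31.9 kcal/mol in electronic energy between the separate, relaxed molecules of the two sides at ωB97M-V/def2-TZVP//B3LYP-D3(BJ)/def2-SVP in the gas phase.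

Beside the barriers we began with we set a second pair, and the barrier in electronic energy above the separated molecules at B3LYP-D3(BJ)/def2-SVP in the gas phase for the cyanomethyl member, 12.0 kcal/mol, is higher than that for the nitro member, 10.4 kcal/mol.

Does the N4-C2 distance go along with the barrier in this pair?

In this pair the lower barrier in electronic energy above the separated molecules at ωB97M-V/def2-TZVP//B3LYP-D3(BJ)/def2-SVP in the gas phase goes with the shorter N4-C2 distance at the transition state.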